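For the step `C/[N:4]=[NH+:9]/[CH-:8]C.C[CH2:6]C>>C[NH:4][NH:9][CH:8](C)[CH:6](C)C`, what barrier does each level of theory assign to one and the same saddle point, and how far does each barrier stand from the barrier at the level on which the geometry was found?

Two bonds have to be made and one broken: C8-C6 forms and N4-H6 forms, while C6-H6 breaks. In `C[CH-:8]/[NH+:9]=[N:4]/C` N4 bears a methyl group and is double-bonded to N9, which bears a hydrogen and the formal positive charge. N9 is also bonded to C8, which bears a methyl group, a hydrogen and the formal negative charge. The partner `C[CH2:6]C` offers C6, its central carbon, which bears two methyl groups and, among its hydrogens, H6. C8 takes C6 as a new neighbour, and H6 passes from C6 to N4. N9-N4 drops to a single bond. In `C[NH:4][NH:9][CH:8](C)[CH:6](C)C` the chain reads N4, N9, C8, C6, with the former H6 now on N4. At the saddle point the reacting atoms C8, C6, H6, N4 and N9 form a ring of five atoms.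

The saddle point and the minima on both sides were optimised at B3LYP-D3(BJ)/def2-SVP in gas phase. Every other level is a single point on those same geometries. Two questions are open. What barrier does each of those levels give for this saddle point? How far does each stand from the barrier at the geometry's own level?

The level is B3LYP-D3(BJ)/def2-SVP in the gas phase and the energies are given in electronic energy, unless something else is named; a barrier is counted from the separated molecules. The calculation assigns the step a 35.0 kcal/mol barrier in electronic energy above the separated molecules at B3LYP-D3(BJ)/def2-SVP in the gas phase.

Turning to the single points, the same structures carry a 42.1 kcal/mol barrier in electronic energy above the separated molecules at B3LYP/def2-SVP//B3LYP-D3(BJ)/def2-SVP in the gas phase. A second single point yields a 39.1 kcal/mol barrier in electronic energy above the separated molecules at M06-2X/def2-TZVP//B3LYP-D3(BJ)/def2-SVP in the gas phase. A third yields a 38.5 kcal/mol barrier in electronic energy above the separated molecules at ωB97M-V/def2-TZVP//B3LYP-D3(BJ)/def2-SVP in the gas phase.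

Now the shifts, taken in the same sequence of levels, each counted from the geometry's own level. For the first single point, in electronic energy in the gas phase, the change from B3LYP-D3(BJ)/def2-SVP to B3LYP/def2-SVP//B3LYP-D3(BJ)/def2-SVP raises the barrier, counted from the separated molecules, by 7.2 kcal/mol. For the second, in electronic energy in the gas phase, the change from B3LYP-D3(BJ)/def2-SVP to M06-2X/def2-TZVP//B3LYP-D3(BJ)/def2-SVP raises the barrier, counted from the separated molecules, by 4.1 kcal/mol. For the third, in electronic energy in the gas phase, the change from B3LYP-D3(BJ)/def2-SVP to ωB97M-V/def2-TZVP//B3LYP-D3(BJ)/def2-SVP raises the barrier, counted from the separated molecules, by 3.5 kcal/mol.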